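Look at the two drawings with me. The methyl member begins as `[H]/N=[CH:9]\[C:5](=C)/[C:2](N)=[CH:3]\C` and the hydroxy member as `[H]/N=[CH:9]\[C:5](=C)/[C:2](N)=[CH:3]\O`. In both, C9 is the carbon of an imine group and hangs on C5, which also bears a methylene group. C5 is bonded to C2, which bears the amino group, and C2 is double-bonded to C3. What is changed? Only the group on C3: methyl in one, hydroxy in the other. Where does it sit? Directly on an atom that receives a new bond.

Now set the products beside the reactants, `[H]/N=[CH:9]\[CH:3](C)[C:2](N)=[C:5]=C` and `[H]/N=[CH:9]\[CH:3](O)[C:2](N)=[C:5]=C`. C5-C9 breaks, and a new bond C3-C9 forms. C2-C3 drops to a single bond, and C2-C5 rises to a double bond. The reacting atoms make a ring of four at the saddle point.

What would you guess from the drawings alone? The forecaster pictured the imine carbon as short of electrons at the transition state. It reasoned that the receiving carbon should profit from a donating group. The forecaster judged methyl a weak donor and hydroxy a stronger one through the oxygen lone pair. It thought that the hydroxy hydrogen could lean toward the imine nitrogen. The forecaster reasoned that the conjugation given up by the enol would weigh little beside this.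

Before any energy, a word on conventions: energies are given in electronic energy at B3LYP-D3/TZVP in the gas phase, unless something else is named, and a barrier is counted from the reactant as the data set optimised it on its own. The energies are the RGD1 data set's own, at B3LYP-D3/TZVP; the set assigned each saddle point to its reaction with a trained classifier and reports no path followed from any of them at a DFT level; bond orders and charges are ours, at B3LYP-D3(BJ)/def2-SVP on the data set's geometries. On the two barriers, the calculation gives this result: the barrier in electronic energy at B3LYP-D3/TZVP in the gas phase (above the reactant as the data set optimised it on its own) of the hydroxy member and that of the methyl member lie 0.5 kcal/mol apart, which counts as about the same. On which member stands where: the blind forecast that the hydroxy member would have the lower barrier does not hold: the barrier in electronic energy at B3LYP-D3/TZVP in the gas phase (above the reactant as the data set optimised it on its own) for the methyl member, 78.7 kcal/mol, and that for the hydroxy member, 79.2 kcal/mol, are about the same.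

Now to the saddle points themselves, and note that charges are IAO charges and bond orders are Wiberg bond orders in the IAO basis, at B3LYP-D3(BJ)/def2-SVP on the data set's geometries. The changed group stands on C3. How far has each bond of the migrating carbon come? By the calculation, at the transition state of the methyl member, C9-C3 and C5-C9 are about equally far along. In the other member, at the transition state of the hydroxy member, C5-C9 is further along than C3-C9. On evenness the calculation finds that the synchronicity at the transition state of the hydroxy member, 0.81, is smaller than that at the transition state of the methyl member, 1.00. As for position, the transition state is central in both members.

What of the charges? On the carbon that bears the changed group, the charge on C3 at the transition state of the hydroxy member, 0.00 e, is more positive than that at the transition state of the methyl member, -0.21 e. On the carbon that C9 leaves, the charge on C5 at the transition state of the hydroxy member, -0.21 e, is more negative than that at the transition state of the methyl member, -0.13 e. For the rest, the two members are about the same in the mean share of their change in bond order that the two forming and breaking bonds have made and the charge on C9, all at the transition state. And for the product side the calculation gives that the reaction energy in electronic energy at B3LYP-D3/TZVP in the gas phase (between the molecules of the two sides, each as the data set optimised it on its own) for the methyl member, 14.4 kcal/mol, is higher than that for the hydroxy member, 10.4 kcal/mol.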